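Look at `[CH2:2]=[CH:9][C:6](=[O:4])[N:3](N)O` and at `N[N:3](O)[CH2:2][CH:9]=[C:6]=[O:4]`, and ask what somebody with only these two drawings thinks first. The forecaster pictured a nitrogen walking along a chain of three carbons. N3, which bears an amino and a hydroxy group, sits on the carbonyl carbon C6 in the starting molecule and on the former vinyl end C2 in the product. With labels the step is `N[N:3](O)[C:6](=[O:4])[CH:9]=[CH2:2]>>N[N:3](O)[CH2:2][CH:9]=[C:6]=[O:4]`. You can read the bookkeeping off the drawing. N3-C2 forms. N3-C6 breaks. C9-C2 drops to a single bond, C6-C9 rises to a double bond, and C6 ends up carrying two cumulated double bonds.

How did the reasoning go on from there? The forecaster reasoned that N3 would be partly bonded to both carbons at once. It thought that the step should give up the conjugation between N3 and the carbonyl group, and that the cumulated product should be costly in energy. The forecaster concluded that the transition state would be late. It expected the new bond to be fairly advanced and the old bond to be already stretched beyond the new one. On the barrier, the forecaster argued that the changes at the two ends would compensate each other only weakly. It thought that the lone pairs on the neighbours of N3 could help a little, and it expected the climb to stay large all the same.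

Now to the optimised saddle point. N3, C6, C9 and C2 form a ring of four atoms there, with O4 outside it, and the structure shows a single imaginary frequency of 588i cm-1. Which stretch carries that mode? In the calculation, of the stretching of the two forming and breaking bonds in the imaginary mode, N3-C2 makes up 96%. Where does the new bond stand? The geometry has N3-C2 measuring 1.95 Å at the transition state, and on that distance the forecast of 1.95 Å for N3-C2 was exactly right, which counts as a hit. What about the old bond? It begins with N3-C6 measuring 1.40 Å at the reactant end of the path. At the saddle point you find N3-C6 measuring 1.58 Å at the transition state. The forecast of 2.05 Å for N3-C6 was 0.47 Å too long.

Lengths are one measure of a bond, bond orders another. A word on terms: by bond order is meant the Wiberg bond order in the IAO basis, by charge the IAO charge, at B3LYP-D3(BJ)/def2-SVP. For the new bond, N3-C2 has covered 52% of the way to its product bond order at the transition state. For the old one, N3-C6 has covered 31% of the way to its product bond order. The carbon frame shows a bond order of 1.31 for C9-C2 and a bond order of 1.33 for C6-C9. Over the pair that forms and breaks, on average the two forming and breaking bonds stand at 42% of their change in bond order. As to the place of the saddle point along the path, the blind forecast that the transition state would be late does not hold: this is a central transition state.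

How high is the climb? You need a convention before any energy: unless something else is named, an energy here is an electronic energy at ωB97M-V/def2-TZVP on geometries from B3LYP-D3(BJ)/def2-SVP in the gas phase, and a barrier is counted from the minimum at the reactant end of the path. The product end of the path comes with a 13.2 kcal/mol reaction energy in electronic energy between the minima at the two ends of the path at ωB97M-V/def2-TZVP//B3LYP-D3(BJ)/def2-SVP in the gas phase. Two other functionals were tried on the same geometries, and one of them yields a 55.4 kcal/mol barrier in electronic energy above the minimum at the reactant end of the path at B3LYP-D3(BJ)/def2-SVP in the gas phase. The other returns a 56.6 kcal/mol barrier in electronic energy above the minimum at the reactant end of the path at M06-2X/def2-TZVP//B3LYP-D3(BJ)/def2-SVP in the gas phase. The reference functional finds a 55.5 kcal/mol barrier in electronic energy above the minimum at the reactant end of the path at ωB97M-V/def2-TZVP//B3LYP-D3(BJ)/def2-SVP in the gas phase. For this height, the blind forecast of 52.0 kcal/mol for the barrier in electronic energy above the minimum at the reactant end of the path at ωB97M-V/def2-TZVP//B3LYP-D3(BJ)/def2-SVP in the gas phase was 3.5 kcal/mol too low.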